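Student: How close can somebody come to the barrier and the transition state of `C[CH:1]=[CH2:6].C[CH2:5][N:8](O)[CH:4]=O>>C/[CH:5]=[N:8]/O.C[CH:1]([CH:4]=O)[CH3:6]` with the drawn structures alone?

Tutor: Good question, and the clearest answer follows the order in which the forecaster had to work. The forecaster could see the structures and the list of bonds that change; it could see no number of the calculation. So let us first read what the drawing offers. Partner A is `C[CH2:5][N:8](O)[CH:4]=O`, which bears C4, C5, H5 and N8, and partner B is `[CH2:6]=[CH:1]C`, which bears C1 and C6. Partner A carries a formyl group on N8, and N8 also bears a hydroxyl group. Next to N8 stands C5, which bears a methyl group and H5. In partner B, C1 and C6 are joined by a double bond, C1 bears a methyl group, and C6 is the terminal carbon. The products are `C/[CH:5]=[N:8]/O` and `C[CH:1]([CH3:6])[CH:4]=O`. C6-H5 and C1-C4 form, and H5-C5 and C4-N8 break. C5-N8 rises to a double bond, and C1-C6 drops to a single bond. The reacting atoms C1, C6, H5, C5, N8 and C4 make up a ring of six atoms at the transition state.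

Now follow the forecaster's thinking. The forecaster reasoned that the step would be a concerted group transfer with six electrons moving in a loop. The forecaster expected two things to raise the barrier. Delocalization of the nitrogen lone pair would have to be given up as C4 pulled away, and H5-C5 would be only weakly activated. It thought the neighbouring nitrogen would help only a little. The forecaster pictured a neutral and tightly coupled reorganization of bonds. It expected a barrier in the range of thermal pericyclic fragmentations with little driving force. The forecaster reasoned that the bonds broken and formed would be of comparable strength and that the reaction would be roughly thermoneutral. It concluded that the transition state should be central. C1-C4 should be long at that point, and C4-N8 should be stretched well beyond its length in partner A.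

With the forecast laid down, we can turn to the calculation and take it one item at a time. Energies are given in electronic energy at ωB97M-V/def2-TZVP//B3LYP-D3(BJ)/def2-SVP in the gas phase, unless something else is named, and a barrier is counted from the complex of the two partners. The step comes with a -5.4 kcal/mol reaction energy in electronic energy between the minima at the two ends of the path at ωB97M-V/def2-TZVP//B3LYP-D3(BJ)/def2-SVP in the gas phase. Now the climb itself. On the geometries optimised at B3LYP-D3(BJ)/def2-SVP, the saddle point's and those of the minima on both sides, the barrier in electronic energy above the complex of the two partners in the gas phase comes to 50.7 kcal/mol at B3LYP-D3(BJ)/def2-SVP, 56.6 kcal/mol at M06-2X/def2-TZVP and 58.8 kcal/mol at ωB97M-V/def2-TZVP. The blind forecast of 43.0 kcal/mol for the barrier in electronic energy above the complex of the two partners at ωB97M-V/def2-TZVP//B3LYP-D3(BJ)/def2-SVP in the gas phase lies 15.8 kcal/mol under the calculated value.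

Distortion comes next, and it tells us what each partner pays at the saddle point. The electronic distortion energy of partner A at B3LYP-D3(BJ)/def2-SVP in the gas phase, 66.1 kcal/mol, is larger than that of partner B, 24.5 kcal/mol. Against that cost stands an electronic interaction energy of -43.4 kcal/mol between the two distorted partners at the transition state at B3LYP-D3(BJ)/def2-SVP in the gas phase. On the frontier orbitals, the gap from the HOMO of partner A to the LUMO of partner B at B3LYP-D3(BJ)/def2-SVP, 7.3 eV, and the gap from the HOMO of partner B to the LUMO of partner A at B3LYP-D3(BJ)/def2-SVP, 7.3 eV, are about the same.

Let us look at the geometry, bond by bond. For the new carbon-carbon bond the optimised structures have a C1-C4 distance of 1.52 Å at the product end of the path and a C1-C4 distance of 2.12 Å at the transition state. The forecast of 2.15 Å for C1-C4 is 0.03 Å longer than the calculated value and counts as a hit. The carbon-nitrogen bond to the formyl carbon runs from a C4-N8 distance of 1.37 Å at the reactant end of the path to a C4-N8 distance of 1.46 Å at the transition state. The forecast of 1.95 Å for C4-N8 is 0.49 Å longer than the calculated value. For the hydrogen H5 the saddle point has an H5-C5 distance of 1.62 Å and a C6-H5 distance of 1.21 Å.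

What does the transition state look like as a whole? To answer that we need one more convention. Charges are IAO charges and bond orders are Wiberg bond orders in the IAO basis, at B3LYP-D3(BJ)/def2-SVP. The two bonds to the new partners of H5 and C4 carry a C6-H5 bond order of 0.69 at the transition state and a C1-C4 bond order of 0.39. The bond order of H5-C5 at the transition state, 0.24, is smaller than that of C4-N8, 0.95. The pair that only changes in order shows a C5-N8 bond order of 1.32 at the transition state and a C1-C6 bond order of 1.24. Set each bond against its own start and finish. H5-C5 has covered 74% of the way to its product bond order, and C6-H5 has covered 72% of the way to its product bond order. C1-C4 has covered 39% of the way to its product bond order, and C4-N8 has covered 22% of the way to its product bond order. Along the path the bonds change in one stage, and along the path C4-N8 lags behind H5-C5. On average the four forming and breaking bonds stand at 52% of their change in bond order at the transition state. The blind forecast that the transition state would be central holds: the transition state is central.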